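Which groups sit at the reacting atoms of `[OH+]=C([C:4](C(F)(F)F)=[CH2:8])/[CH:9]=[CH:2]/F>>OC1=[CH:9][C@H:2](F)[CH2:8][C+:4]1C(F)(F)F`? C4 carries a trifluoromethyl group, C2 carries a fluorine and a hydrogen, C9 carries one hydrogen, and C8 is a methylene end with two hydrogens.

The step drawn here, read from left to right, is a Nazarov cyclisation.

What is the reactant? It is a single cation, with its formal positive charge on oxygen. A central carbon, which has no label, carries that oxygen through a double bond, and the oxygen bears one hydrogen. C4 stands directly on the central carbon and is doubly bonded to C8. C9 also stands directly on the central carbon and is doubly bonded to C2. The two arms thus make an open chain of five carbons, running C8, C4, central carbon, C9, C2, with C8 and C2 as its two ends.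

Which bonds change between the labelled atoms? C8-C2 forms, and this new bond joins the two ends of the chain. C8-C4 drops to a single bond. C9-C2 drops to a single bond. No bond breaks in this step.

What is new in the product? The product holds a five-membered ring made of carbon alone. C2 is now a stereocentre in that ring, bearing its fluorine and hydrogen, and C8 is a ring methylene. The formal positive charge now stands on C4, which keeps its trifluoromethyl group. The oxygen is a neutral hydroxyl group on the central carbon, and that carbon is doubly bonded to C9.

Counted from the reactant at its lowest located minimum: electronic energies, gas phase, geometries from B3LYP-D3(BJ)/def2-SVP throughout.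

This step's barrier reads 27.5 kcal/mol at B3LYP/def2-SVP and 27.0 kcal/mol at B3LYP-D3(BJ)/def2-SVP, a move by -0.5 kcal/mol.

That move has a median of -1.5 kcal/mol in its class (130 steps computed alike) and runs from -2.3 kcal/mol to -0.6 kcal/mol in eight of ten: this step lies over the upper end of that span.

The barrier at B3LYP/def2-SVP with the class's median added came within 0.9 kcal/mol of the barrier at B3LYP-D3(BJ)/def2-SVP in eight of ten or more of these steps: allow for as much on a next step of the class.

For this step the sum is 26.0 kcal/mol and the barrier at B3LYP-D3(BJ)/def2-SVP 27.0 kcal/mol: 1.0 kcal/mol apart, outside the allowance; taken as it is, the barrier at B3LYP/def2-SVP misses that at B3LYP-D3(BJ)/def2-SVP by 0.5 kcal/mol; this step is itself among the 130 steps counted.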